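Read from the left, `C[C:8](=O)[O:3]/[C:2](C)=[CH:1]\[C:6](C(F)F)=[O:9]>>C[C:8](=O)[O:9]/[C:6](C(F)F)=[CH:1]\[C:2](C)=[O:3]` has an acetyl group on O3, with C8 as its carbonyl carbon and a methyl group as the other substituent of C8. O3 is bonded to C2, which also bears a methyl group and stands in a double bond to C1. C1 carries one hydrogen and links C2 to C6. C6 is a ketone carbon, double-bonded to O9 and bearing a difluoromethyl group. The reactant is the acetate of an enol: O3 is the ester oxygen on the alkene carbon C2, and O9 is the ketone oxygen. Three carbons, C2, C1 and C6, connect these two oxygens. In this step the acetyl group passes from one oxygen to the other: O9-C8 forms and O3-C8 breaks. In the same step C2-O3 and C6-C1 each rise to a double bond, while O9-C6 and C1-C2 each drop to a single bond. In the product, O9 is the ester oxygen and bears the acetyl group, C6 is an alkene carbon, and C2 is a ketone carbon with O3 as its carbonyl oxygen.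

For this reaction's class there is a card (the numbers of one class's reactions, counted together), made from 38 reactions that we computed ourselves; as drawn, each is a 1,5-shift of an acyl group between the two oxygens of an enol ester of a 1,3-dicarbonyl compound; without exception they start from an enol formate, acetate or other ester formed at the acetyl group of a 1,3-diketone, or an enol acetate formed at the formyl group of a 3-oxoaldehyde; their size: 9 to 13 non-hydrogen atoms in all. Electronic energies throughout, at ωB97M-V/def2-TZVP//B3LYP-D3(BJ)/def2-SVP in the gas phase; barriers are measured from the minimum at the reactant end of the path. From 11.6 kcal/mol to 15.7 kcal/mol run the middle eight tenths of the card's barriers; the median of all is 14.3 kcal/mol. The card's test on itself: each member is left out in turn and given the median of the others; the mean absolute error is 1.5 kcal/mol, and 71% of the estimates lie within two kcal/mol. Without this reaction in the count the card's median, its estimate, is 14.3 kcal/mol. This reaction's own calculation finds a barrier of 15.4 kcal/mol. That lies inside the span of the card's middle eight tenths. The estimate stands 1.1 kcal/mol too low, which is smaller than the 1.5 kcal/mol that the card errs by on the mean. At the saddle point, O9-C8 spans 1.67 Å to 1.77 Å over the card's middle eight tenths, is estimated at 1.74 Å and calculated at 1.77 Å; O3-C8 spans 1.67 Å to 1.78 Å over the card's middle eight tenths, is estimated at 1.74 Å and calculated at 1.78 Å.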